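`CC[CH:1]=[C:2]=O.ClC=[C:8]=[O:5]`

Two bonds have to be made, C1-C8 and C2-O5, and none has to be severed outright: C1-C2 drops to a single bond, and C8-O5 drops to a single bond. The reactants show where these atoms sit. In `CC[CH:1]=[C:2]=O`, C1 carries the ethyl group and one hydrogen and is double-bonded to C2, which is also double-bonded to its own oxygen. In `ClC=[C:8]=[O:5]`, C8 is double-bonded to O5 and also to a carbon that carries the chlorine and one hydrogen. In the product `CC[C@H:1]1[C:2](=O)[O:5]/[C:8]1=C/Cl`, the ring atoms are C1, C2, O5 and C8, a four-membered ring. C2 keeps its own oxygen as a carbonyl group, O5 now links C2 to C8, and C8 stays double-bonded to the chlorine-bearing carbon, which stands outside the ring. The step drawn here, read from left to right, is a [2+2] cycloaddition of two ketenes to a 4-alkylidene beta-lactone (the diketene type).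

The saddle point and the minima on both sides were optimised at B3LYP-D3(BJ)/def2-SVP, and every other level named here is a single point on those geometries. How high is the saddle point above the two reactants, and how far does that number differ from one level to the next? How large is the reaction energy at each level? Unless something else is named, an energy here is an electronic energy at B3LYP-D3(BJ)/def2-SVP in the gas phase, and a barrier is counted from the separated molecules. The optimised saddle point carries an 11.9 kcal/mol barrier in electronic energy above the separated molecules at B3LYP-D3(BJ)/def2-SVP in the gas phase. A single point with another functional on the same basis set gives an 8.7 kcal/mol barrier in electronic energy above the separated molecules at PBE0-D3(BJ)/def2-SVP//B3LYP-D3(BJ)/def2-SVP in the gas phase. A third functional, again on that basis set, gives a 13.3 kcal/mol barrier in electronic energy above the separated molecules at ωB97X-D/def2-SVP//B3LYP-D3(BJ)/def2-SVP in the gas phase. That same method with another basis set gives a 15.0 kcal/mol barrier in electronic energy above the separated molecules at ωB97X-D/def2-TZVP//B3LYP-D3(BJ)/def2-SVP in the gas phase.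

The other end of the step is the product, taken against the two reactants. At the level of the optimisation the step has a -37.7 kcal/mol reaction energy in electronic energy between the separate, relaxed molecules of the two sides at B3LYP-D3(BJ)/def2-SVP in the gas phase. The first single point on these minima gives a -45.4 kcal/mol reaction energy in electronic energy between the separate, relaxed molecules of the two sides at PBE0-D3(BJ)/def2-SVP//B3LYP-D3(BJ)/def2-SVP in the gas phase. The second gives a -42.7 kcal/mol reaction energy in electronic energy between the separate, relaxed molecules of the two sides at ωB97X-D/def2-SVP//B3LYP-D3(BJ)/def2-SVP in the gas phase. The third gives a -36.5 kcal/mol reaction energy in electronic energy between the separate, relaxed molecules of the two sides at ωB97X-D/def2-TZVP//B3LYP-D3(BJ)/def2-SVP in the gas phase.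

Each barrier can now be set beside the one at the level of the optimisation, taking the levels in the same order. For the second functional, in electronic energy in the gas phase, the change from B3LYP-D3(BJ)/def2-SVP to PBE0-D3(BJ)/def2-SVP//B3LYP-D3(BJ)/def2-SVP lowers the barrier, counted from the separated molecules, by 3.2 kcal/mol. For the third functional, in electronic energy in the gas phase, the change from B3LYP-D3(BJ)/def2-SVP to ωB97X-D/def2-SVP//B3LYP-D3(BJ)/def2-SVP raises the barrier, counted from the separated molecules, by 1.4 kcal/mol. For that method on the other basis set, in electronic energy in the gas phase, the change from B3LYP-D3(BJ)/def2-SVP to ωB97X-D/def2-TZVP//B3LYP-D3(BJ)/def2-SVP raises the barrier, counted from the separated molecules, by 3.1 kcal/mol.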